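Student: In `F[C:7]F.c1cc([C:1]2=[CH:2]CCC2)co1>>F[C:7]1(F)[C@H:2]2CCC[C@@:1]12c1ccoc1`, which of the two new bonds to C7 comes first, and how high is the barrier?

Tutor: Begin with what the drawing demands. C7-C2 and C7-C1 have to form, and no bond is drawn as breaking, while C2-C1 drops to a single bond. The step drawn here, read from left to right, is an addition of a singlet carbene to an alkene (cyclopropanation). Now give the molecules their names: partner A is `F[C:7]F`, which bears C7, and partner B is `[CH:2]1=[C:1](c2ccoc2)CCC1`, which bears C1 and C2.

Look at what sits on the reacting atoms. C7 carries two fluorine atoms. Partner B is built from two five-membered rings joined by a single bond, one all carbon and one holding an oxygen atom. C1 carries that link, and C2 carries a hydrogen. The two ends of the double bond therefore differ, and that opens the real question: do the two new bonds grow evenly, or does one of them run ahead of the other?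

Go to the saddle point and measure. The optimised structure has C7-C2 at 2.05 Å and C7-C1 at 2.63 Å at the transition state. For comparison, the finished ring has C7-C2 at 1.48 Å at the product end of the path and C7-C1 at 1.50 Å.

Distances alone leave open how much bonding has developed, and for that we turn to bond orders. Here, the bond orders are of Wiberg's kind, in the IAO basis and the charges are IAO charges, at B3LYP-D3(BJ)/def2-SVP. The saddle point shows C7-C2 with a bond order of 0.40 at the transition state and C7-C1 with a bond order of 0.23. How far has each bond travelled? C7-C2 has covered 36% of the way to its product bond order, while C7-C1 has covered 20% of the way to its product bond order. That answers your first question: along the path C7-C1 lags behind C7-C2.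

Where does this point lie between the two ends of the path? The two forming bonds have made 28% of their change in bond order on average at the transition state, and the transition state is early. Is there a resting point anywhere along the way? The path runs in two stages through a single transition state, with no minimum between them.

Next, the energies, and a word on what they mean: unless something else is named, an energy here is an electronic energy at ωB97M-V/def2-TZVP on geometries from B3LYP-D3(BJ)/def2-SVP in the gas phase and a barrier is counted from the complex of the two partners. Which partner gives electrons to which? Compare the two pairings of frontier orbitals: the gap from the HOMO of partner B to the LUMO of partner A at B3LYP-D3(BJ)/def2-SVP, 3.4 eV, is smaller than the gap from the HOMO of partner A to the LUMO of partner B at B3LYP-D3(BJ)/def2-SVP, 7.7 eV. On C7 the calculation has 0.31 e on C7 at the reactant end of the path and 0.28 e on C7 at the transition state.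

What does it cost to bend each partner into its shape at the saddle point? The electronic distortion energy of partner A at B3LYP-D3(BJ)/def2-SVP in the gas phase, 1.4 kcal/mol, is smaller than that of partner B, 5.6 kcal/mol. Set against those costs stands an electronic interaction energy of -10.9 kcal/mol between the two distorted partners at the transition state at B3LYP-D3(BJ)/def2-SVP in the gas phase.

Now your second question, the height of the step. The calculation gives a 6.1 kcal/mol barrier in electronic energy above the complex of the two partners at ωB97M-V/def2-TZVP//B3LYP-D3(BJ)/def2-SVP in the gas phase. And where does the step end? The path closes with a reaction energy of -44.7 kcal/mol in electronic energy between the minima at the two ends of the path at ωB97M-V/def2-TZVP//B3LYP-D3(BJ)/def2-SVP in the gas phase.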